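A: Both channels share one reactant, `C=[C:6]([CH:2]=O)/[C:7](C)=[N:3]/N`. C6 carries the methylene group, the formyl carbon C2 and C7. C7 carries a methyl group and is double-bonded to N3, and N3 carries the amino group.

B: What else do the two channels have in common?

A: In both, C6-C2 breaks. In both products the formyl group keeps its carbon-oxygen double bond, and the nitrogen-nitrogen bond stands as drawn in the reactant. At each saddle point the reacting atoms form a ring of four atoms.

B: Where do they differ?

A: In the new home of C2. Channel 2 is drawn as `C=[C:6]([CH:2]=O)/[C:7](C)=[N:3]/N>>C=[C:6]=[C:7](C)[N:3](N)[CH:2]=O`. C2-N3 forms, and the formyl group stands on N3 in the product. C7-C6 rises to a double bond and C7-N3 drops to a single bond. In that product C6 stands between two double bonds, one to the methylene carbon and one to C7.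

B: And the other channel?

A: Channel 1 is drawn as `C=[C:6]([CH:2]=O)/[C:7](C)=[N:3]/N>>C=[C:6]1[N:3](N)[C:7]1(C)[CH:2]=O`. C7-C2 forms, C6-N3 forms, and C7-N3 drops to a single bond. In the product C6, N3 and C7 make up a three-membered ring, with the formyl group on C7 and the methylene group on C6.

B: Two forming bonds in one channel, one in the other. How far has each changing bond come at its saddle point?

A: The bond orders are of Wiberg's kind, in the IAO basis, at B3LYP-D3(BJ)/def2-SVP on the data set's geometries. Take the saddle point of channel 2: C2-N3 has made 66% of its change in bond order at the transition state of channel 2, and C6-C2 has made 66% of its change in bond order.

B: And with three bonds to watch?

A: C7-C2 has made 82% of its change in bond order at the transition state of channel 1, C6-N3 has made 13% of its change in bond order, and C6-C2 has made 49% of its change in bond order.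

B: How high are the two barriers?

A: What follows is electronic energy at B3LYP-D3/TZVP in the gas phase wherever nothing else is named, with each barrier counted from the reactant as the data set optimised it on its own. The energies are the RGD1 data set's own, at B3LYP-D3/TZVP; the set assigned each saddle point to its reaction with a trained classifier and reports no path followed from any of them at a DFT level; bond orders and charges are ours, at B3LYP-D3(BJ)/def2-SVP on the data set's geometries. For these two saddle points, going from channel 1 to channel 2 lowers the barrier in electronic energy at B3LYP-D3/TZVP in the gas phase (above the reactant as the data set optimised it on its own) by 30.2 kcal/mol, from 88.2 kcal/mol to 58.0 kcal/mol. Channel 2 has the lower barrier of the two channels told here.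

B: What about the two products?

A: On that side of the reaction, the reaction energy in electronic energy at B3LYP-D3/TZVP in the gas phase (between the molecules of the two sides, each as the data set optimised it on its own) on channel 1, 33.3 kcal/mol, is higher than that on channel 2, 11.3 kcal/mol.

B: What sets the two saddle points apart? How evenly do the bonds change in each?

A: The synchronicity at the transition state of channel 1, 0.63, is smaller than that at the transition state of channel 2, 0.99. Within channel 1, C7-C2 is further along than C6-N3 at the transition state of channel 1, and at the transition state of channel 1, C6-C2 is further along than C6-N3. Within channel 2, C2-N3 and C6-C2 are about equally far along at the transition state of channel 2.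

B: Where does each saddle point stand between reactant and product?

A: On average the three forming and breaking bonds stand at 48% of their change in bond order at the transition state of channel 1, and the transition state of channel 1 is central. For the other channel, on average the two forming and breaking bonds stand at 66% of their change in bond order at the transition state of channel 2, and the transition state of channel 2 is late.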